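For the step `Fc1c(F)c(F)c([C:3]2=[CH:1][C@H:9]([SiH3:8])[CH:4]=[CH:2]2)c(F)c1F>>Fc1c(F)c(F)c([C:3]2=[CH:2][C@@H:4]([SiH3:8])[CH:9]=[CH:1]2)c(F)c1F`, which bonds change and how high is the barrier?

C9 is the one saturated carbon of a five-membered ring, and it carries the silyl group and one hydrogen. Its two ring neighbours are C1 and C4, and each of them carries one hydrogen. C1 is doubly bonded to C3, and C4 is doubly bonded to C2. C3 carries the pentafluorophenyl group, while C2 carries one hydrogen. The reactant is therefore a cyclopentadiene with the aryl group on a diene carbon, and that carbon is joined to C9 through C1.

The product carries the silyl group on C4, the ring neighbour of C9. Silicon changes its partner between these two adjacent carbons, so Si8-C4 forms and Si8-C9 breaks. That makes one bond formed and one broken, and the ring bonds answer to it. C9-C1 rises to a double bond and C2-C3 rises to a double bond. C4-C2 drops to a single bond and C3-C1 drops to a single bond. All six changes belong to the same step.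

Each ring carbon keeps its own hydrogen or aryl group, and the five ring atoms stay joined in the same sequence. C4 is now the saturated carbon, bearing the silyl group and one hydrogen, and it is joined to the aryl-bearing C3 through C2. The product as drawn has the same connectivity as the reactant and the opposite configuration at the silyl-bearing carbon, so the two structures are mirror images. The pentafluorophenyl ring has no bond on the list of changes.

Each number in a solvent rests on single points at the gas-phase geometries, in electronic energy at B3LYP-D3(BJ)/def2-SVP, and is set against the gas phase; the barrier is counted from the minimum at the reactant end of the path; up to 0.5 kcal/mol counts as about the same. In the calculation this step has a barrier of 13.9 kcal/mol in the gas phase. For acetonitrile, the conductor-like model lowers the barrier by 0.2 kcal/mol; SMD lowers it by 0.2 kcal/mol: both count as about the same as in the gas phase. For toluene, the conductor-like model lowers the barrier by 0.1 kcal/mol; SMD leaves it unchanged to the tenth of a kcal/mol: both count as about the same as in the gas phase. Between the two solvents in the conductor-like model the barrier differs by 0.1 kcal/mol, which counts as about the same. Charges are IAO charges. The labelled atoms are the silicon Si8 of the silyl group and the five ring carbons C1, C2, C3, C4 and C9, and the bonds that change at them are Si8-C4, Si8-C9, C9-C1, C2-C3, C4-C2 and C3-C1. The labelled atoms bear about as much charge, whatever its sign, at the transition state as at the reactant end of the path. Take 100 steps computed alike whose labelled atoms bear about as much charge, signs aside, at the transition state: acetonitrile in the conductor-like model lowers the barrier in 46 of them, leaves it about the same in 36 and raises it in 18; this step is among the 36 with about the same barrier; in SMD acetonitrile leaves this step's barrier about the same.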